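`Fc1ccc([N:8]=[N+:6]=[N-:5])cc1.CS(=O)(=O)/[CH:3]=[CH:1]/C`

How does exchanging the 4-fluorophenyl group on N8 of an aryl azide for a 4-cyanophenyl group act on the barrier and the transition state of its reaction with an alkene sulfone?

Both reactions share the alkene `CS(=O)(=O)/[CH:3]=[CH:1]/C`, in which C1 carries a methyl group and C3 a methylsulfonyl group. They also share the azide chain of N8, N6 and N5, and the bonds that change. Drawn for the 4-fluorophenyl member, the step is `Fc1ccc([N:8]=[N+:6]=[N-:5])cc1.CS(=O)(=O)/[CH:3]=[CH:1]/C>>CS(=O)(=O)[C@@H:3]1[N:5]=[N:6][N:8](c2ccc(F)cc2)[C@H:1]1C`. The 4-cyanophenyl member starts from the azide `N#Cc1ccc([N:8]=[N+:6]=[N-:5])cc1` and takes the same step. In each, two bonds form, N8-C1 and N5-C3, and a ring of five atoms closes. C1-C3 drops to a single bond, and N8-N6 drops to a single bond.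

The one change sits on N8, an atom that gains a bond: the aryl ring there bears fluorine in one member and a cyano group in the other, each at the ring carbon opposite the one bound to N8. What does this exchange do to the barrier? What happens at the two new bonds? Does the end of the step move?

Turning to energies, unless the sentence names something else, read every energy as electronic energy at ωB97M-V/def2-TZVP on geometries from B3LYP-D3(BJ)/def2-SVP in the gas phase and every barrier as measured from the separated molecules. Going from the 4-fluorophenyl member to the 4-cyanophenyl member raises the barrier in electronic energy above the separated molecules at ωB97M-V/def2-TZVP//B3LYP-D3(BJ)/def2-SVP in the gas phase by 1.3 kcal/mol, from 16.5 kcal/mol to 17.8 kcal/mol.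

Now for each transition state, bond by bond. The group stands on N8. The bond to ask about next is N8-C1, and then N5-C3 at the other end of the azide chain. How far has each come in each member? The bond orders are of Wiberg's kind, in the IAO basis and the charges are IAO charges, at B3LYP-D3(BJ)/def2-SVP. In the calculation, N8-C1 and N5-C3 are about equally far along at the transition state of the 4-fluorophenyl member, and N8-C1 and N5-C3 are about equally far along at the transition state of the 4-cyanophenyl member. As for the place on the path, the transition state is early in both members.

And the charges on the four atoms that take up new bonds? Setting the two members side by side, the two members are about the same in the share of its change in bond order that N8-C1 has made, the share of its change in bond order that N5-C3 has made, the charge on N8, the charge on N5, the charge on C1 and the charge on C3, all at the transition state.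

Where does the step end? Both reactions arrive at the ring of five atoms, and the reaction energy in electronic energy between the separate, relaxed molecules of the two sides at ωB97M-V/def2-TZVP//B3LYP-D3(BJ)/def2-SVP in the gas phase for the 4-fluorophenyl member, -31.0 kcal/mol, and that for the 4-cyanophenyl member, -31.6 kcal/mol, are about the same.

The geometries come with barriers of their own, and the barrier in electronic energy above the separated molecules at B3LYP-D3(BJ)/def2-SVP in the gas phase for the 4-fluorophenyl member, 9.4 kcal/mol, is lower than that for the 4-cyanophenyl member, 10.6 kcal/mol.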